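I start with the drawing. `CS[C:4](=[S:2])[O:1][CH2:9]/[CH:5]=[CH:8]/Br>>CS[C:4]([S:2][C@H:8](Br)[CH:5]=[CH2:9])=[O:1]` C8 carries the bromine and one hydrogen. C5 stands next to it and carries one hydrogen. C9 is the methylene end, tied to O1. O1 is also bonded to C4, and C4 holds S2 by a double bond and carries a second sulfur, which bears the methyl group. On the right, C8 still holds the bromine and now holds S2 as well. C5 and C9 end as a vinyl group, and O1 stays on C4 as a carbonyl oxygen.

The step drawn here, read from left to right, is a [3,3] rearrangement of an O-allylic thiono compound to the S-allylic thiolo compound, drawn as one step.

I list the changes. S2-C8 forms. O1-C9 breaks. C4-O1 rises to a double bond, and S2-C4 drops to a single bond. C9-C5 rises to a double bond, and C5-C8 drops to a single bond. That settles the atoms in play: S2, C4, O1, C9, C5 and C8. They close a ring of six at the saddle point, in a chair.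

Three questions stay open. What does the saddle point look like? How high is it? Where does the step end?

I take the geometry now. The optimised structure has lengths of 2.61 Å for S2-C8 and 1.98 Å for O1-C9 at the transition state. For comparison, I need the two end values: the path has an O1-C9 distance of 1.44 Å at the reactant end of the path and an S2-C8 distance of 1.84 Å at the product end of the path.

Distances alone leave me short of a measure of progress, so I turn to bond orders. The bond orders are of Wiberg's kind, in the IAO basis and the charges are IAO charges, at B3LYP-D3(BJ)/def2-SVP. The saddle point shows a bond order of 0.30 for S2-C8 at the transition state and a bond order of 0.35 for O1-C9. How far has each bond come? S2-C8 has covered 30% of the way to its product bond order, and O1-C9 has covered 61% of the way to its product bond order. Which one moves in front? Along the path S2-C8 lags behind O1-C9. And the mean? The two forming and breaking bonds have made 46% of their change in bond order on average at the transition state. Where does that put the saddle point between the two ends? The transition state is central, and the path runs in one stage.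

O1 is the atom parting from C9. Which way does its charge go? The calculation has O1 with a charge of -0.29 e at the reactant end of the path, and then O1 with a charge of -0.39 e at the transition state.

Now the height. Unless something else is named, barriers are counted from the reactant at its lowest located minimum and given in electronic energy, in the gas phase, at M06-2X/def2-TZVP//B3LYP-D3(BJ)/def2-SVP. For this step the calculation gives a barrier that comes to 33.1 kcal/mol above the reactant at its lowest located minimum, in electronic energy at M06-2X/def2-TZVP//B3LYP-D3(BJ)/def2-SVP in the gas phase. Does a continuum medium move it? The barrier, counted from the reactant at its lowest located minimum, falls by 1.3 kcal/mol on the way from the gas phase into a conductor-like polarizable continuum model of acetonitrile, at B3LYP-D3(BJ)/def2-SVP, in electronic energy.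

One question is left, the end of the step. Reactant and product are separated by a reaction energy of -11.2 kcal/mol between the reactant and the product, each at its lowest located minimum, in electronic energy at M06-2X/def2-TZVP//B3LYP-D3(BJ)/def2-SVP in the gas phase.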